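On seeing the two structures, the forecaster thought of a dipole adding across an alkene, with both new carbon-carbon bonds expected to close in a single event. The drawn reaction is `C/[N+:1]([CH2-:9])=[CH:3]/C#N.C[Se][CH:7]=[CH2:4]>>C[Se][C@H:7]1[CH2:9][N:1](C)[C@@H:3](C#N)[CH2:4]1`. In it partner A is `[CH2-:9]/[N+:1](C)=[CH:3]\C#N`, which bears N1, C3 and C9, and partner B is `[CH2:4]=[CH:7][Se]C`, which bears C4 and C7. Partner A has a central nitrogen, N1, which bears a methyl group and a formal positive charge. N1 is flanked by C9, a methylene carbon drawn with a formal negative charge, and by C3, which bears the cyano group. Partner B is an alkene in which C7 bears the methylselanyl group and C4 is a methylene end. C3-C4 forms and C9-C7 forms, so a five-membered ring closes, and the product is `C[Se][C@@H]1C[C@H](C#N)N(C)C1`.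

The forecaster reasoned that the cyano group pulls charge away from C3, so that C3 should be the electrophilic terminus of the dipole and C9 the nucleophilic one, but this polarity is probably the wrong way round, since the cyano group stabilises negative charge on C3 and leaves C9 the more iminium-like end. It reasoned that the selenium lone pair pushes density onto C4, so that C4 should be the nucleophilic end of the alkene. The forecaster concluded that C3 and C4 would be the best pairing of the four carbons. The C3-C4 contact was therefore expected to be the tighter of the two at the saddle point. The C9-C7 contact was expected to remain stretched, since the forecaster thought that C7 offers a weaker electronic pull and is encumbered by its selenium substituent.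

For the height of the climb, the forecaster argued that such dipoles are reactive, but that a cyano group should delocalise and stabilise this one. The forecaster judged the alkene to be a middling reaction partner, one that would bring no strong activation. A climb of middling height from the complex of the two reactants was what it expected. With one contact pictured as tight and the other as stretched, the forecaster placed the saddle point midway, and its guess was a central transition state.

The geometry comes before the energies. According to the calculation, the path runs in one stage, and the transition state has the exo shape. The question that the structures raise at once is how closely each pair of carbons has approached at that point. For the pair that involves the cyano-bearing carbon, the optimised saddle point has C3-C4 at 2.42 Å at the transition state. On this distance, the forecast of 2.15 Å for C3-C4 came out 0.27 Å too short. The other pair involves the selenium-bearing carbon, and here the same structure shows C9-C7 at 2.29 Å. The forecast of 2.50 Å for C9-C7 came out 0.21 Å too long. At the far end, where the ring is complete, the path arrives at C3-C4 at 1.56 Å at the product end of the path and C9-C7 at 1.55 Å.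

Next comes the energy needed to reach this geometry. As a convention, energies are given in electronic energy at ωB97M-V/def2-TZVP//B3LYP-D3(BJ)/def2-SVP in the gas phase, unless something else is named, and a barrier is counted from the complex of the two partners. Between its two minima the step comes out with a -53.4 kcal/mol reaction energy in electronic energy between the minima at the two ends of the path at ωB97M-V/def2-TZVP//B3LYP-D3(BJ)/def2-SVP in the gas phase. The saddle point itself corresponds to a barrier of 9.7 kcal/mol in electronic energy above the complex of the two partners at ωB97M-V/def2-TZVP//B3LYP-D3(BJ)/def2-SVP in the gas phase. For this quantity, the blind forecast of 14.0 kcal/mol for the barrier in electronic energy above the complex of the two partners at ωB97M-V/def2-TZVP//B3LYP-D3(BJ)/def2-SVP in the gas phase came out 4.3 kcal/mol too high.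

What remains is the place of the saddle point between reactants and product, which distances alone leave open. Bond orders give a scale for it, and by bond order is meant the Wiberg bond order in the IAO basis, by charge the IAO charge, at B3LYP-D3(BJ)/def2-SVP. The alkene bond of partner B retains a C4-C7 bond order of 1.58 at the transition state, and within partner A the computed structure has a C9-N1 bond order of 1.36. For the two new bonds, C3-C4 stands at 28% of its change in bond order and C9-C7 stands at 33% of its change in bond order. The same analysis yields a synchronicity of 0.92 at the transition state. On average the two forming bonds stand at 31% of their change in bond order at the transition state. As to the position along the path, the blind forecast that the transition state would be central does not hold: the transition state is early.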